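`[CH2:1]=[N+:8]=[N-:7].COB(OC)[C:5]#[CH:2]`

Let us start with the bonds. Two new bonds have to be made: C1-C5 forms, and N7-C2 forms. No bond of the drawn structures is broken outright. Look at the two reactants, `[CH2:1]=[N+:8]=[N-:7]` and `COB(OC)[C:5]#[CH:2]`. In the three-atom partner, C1 is a methylene end, N8 is the middle nitrogen with the formal positive charge, and N7 is the terminal nitrogen with the formal negative charge. In the alkyne, C5 carries the boron with its two methoxy groups, and C2 carries a hydrogen. Which end meets which? The methylene carbon C1 goes to the boron-bearing C5, and the terminal nitrogen N7 goes to C2.

What happens to the old multiple bonds? C1-N8 drops to a single bond. The triple bond C5-C2 is drawn as a double bond in the product. The result is `COB(OC)[C:5]1=[CH:2][N:7]=[N:8][CH2:1]1`, and the formal charges are gone. At the saddle point the reacting atoms C1, C5, C2, N7 and N8 form a ring of five atoms.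

Now you need an energy, and an energy needs a convention. Here it is: energies are given in electronic energy at B3LYP-D3(BJ)/def2-SVP in the gas phase, unless something else is named, and a barrier is counted from the complex of the two partners. The saddle point and the minima on both sides of it were optimised at that level; every other level you will meet is a single point on those same structures.

How high is the climb at the geometry's own level? The calculation finds a barrier in electronic energy above the complex of the two partners at B3LYP-D3(BJ)/def2-SVP in the gas phase that comes to 17.2 kcal/mol. And what lies at the other end of the path? There you get a reaction energy of -45.6 kcal/mol in electronic energy between the minima at the two ends of the path at B3LYP-D3(BJ)/def2-SVP in the gas phase.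

Here is the open question for today: what does this number become when you keep the structures and change the level? Take the same basis set with the other functional to begin with. The result is a barrier in electronic energy above the complex of the two partners at ωB97X-D/def2-SVP//B3LYP-D3(BJ)/def2-SVP in the gas phase that comes to 19.4 kcal/mol. As for the shift, set against B3LYP-D3(BJ)/def2-SVP, ωB97X-D/def2-SVP//B3LYP-D3(BJ)/def2-SVP raises the barrier, counted from the complex of the two partners, by 2.2 kcal/mol, both in electronic energy in the gas phase. The step as a whole comes with a reaction energy of -52.1 kcal/mol in electronic energy between the minima at the two ends of the path at ωB97X-D/def2-SVP//B3LYP-D3(BJ)/def2-SVP in the gas phase.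

Next, change the basis set. You now read a barrier in electronic energy above the complex of the two partners at ωB97X-D/6-311+G(d,p)//B3LYP-D3(BJ)/def2-SVP in the gas phase that comes to 19.4 kcal/mol. In terms of the shift, set against B3LYP-D3(BJ)/def2-SVP, ωB97X-D/6-311+G(d,p)//B3LYP-D3(BJ)/def2-SVP raises the barrier, counted from the complex of the two partners, by 2.2 kcal/mol, both in electronic energy in the gas phase. Alongside it stands a reaction energy of -50.2 kcal/mol in electronic energy between the minima at the two ends of the path at ωB97X-D/6-311+G(d,p)//B3LYP-D3(BJ)/def2-SVP in the gas phase.

One level remains. For the overall step it yields a reaction energy of -49.0 kcal/mol in electronic energy between the minima at the two ends of the path at ωB97X-D/def2-TZVP//B3LYP-D3(BJ)/def2-SVP in the gas phase. What about the climb? It comes out as a barrier in electronic energy above the complex of the two partners at ωB97X-D/def2-TZVP//B3LYP-D3(BJ)/def2-SVP in the gas phase that comes to 20.4 kcal/mol. Against your starting point, set against B3LYP-D3(BJ)/def2-SVP, ωB97X-D/def2-TZVP//B3LYP-D3(BJ)/def2-SVP raises the barrier, counted from the complex of the two partners, by 3.2 kcal/mol, both in electronic energy in the gas phase.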